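Question: for the rearrangement `c1ccc([C:6]#[C:3][CH2:4][O:9][CH:7]=[CH2:2])cc1>>c1ccc([C:6]([CH2:2][CH:7]=[O:9])=[C:3]=[CH2:4])cc1`, how does the computed barrier depend on the level at which the energy is evaluated?

Start with the groups around the reacting atoms in `c1ccc([C:6]#[C:3][CH2:4][O:9][CH:7]=[CH2:2])cc1`. C6 is an alkyne carbon that carries the phenyl ring, and it is triply bonded to C3. C3 is joined to the methylene carbon C4, and C4 is bonded to the ether oxygen O9. On the other side of O9 stands a vinyl group, with C7 next to the oxygen and C2 as the terminal methylene end. The chain C2, C7, O9, C4, C3, C6 links the two carbon ends that have to meet.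

In the product `c1ccc([C:6]([CH2:2][CH:7]=[O:9])=[C:3]=[CH2:4])cc1` the phenyl-bearing carbon C6 has a new substituent. C2-C6 forms. O9-C4 breaks. C7-O9 rises to a double bond, which leaves an aldehyde group at C7. C2-C7 drops to a single bond. C4-C3 rises to a double bond, while C3-C6 is drawn triple on the left and double on the right, so C6, C3 and C4 make up an allene unit. At the saddle point the reacting atoms form a ring of six atoms.

The saddle point and the minima on both sides were optimised at B3LYP-D3(BJ)/def2-SVP in the gas phase; every other level is a single point on those structures. How high is the barrier at the level of the geometries? What does each of the other levels do to it? What belongs to the dispersion term?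

The convention comes before any energy: barriers are counted from the reactant at its lowest located minimum; unless something else is named they are given in electronic energy, in the gas phase, at B3LYP-D3(BJ)/def2-SVP.

Take the dispersion term at the start, with the basis set kept as it is: at B3LYP-D3(BJ)/def2-SVP, in electronic energy, the D3(BJ) dispersion term lowers the barrier, counted from the reactant at its lowest located minimum, by 4.0 kcal/mol. Next come the three levels with other basis sets, one after another. For the hybrid with dispersion, going from B3LYP-D3(BJ)/def2-SVP to PBE0-D3(BJ)/def2-TZVP//B3LYP-D3(BJ)/def2-SVP, in electronic energy in the gas phase, raises the barrier, counted from the reactant at its lowest located minimum, by 1.1 kcal/mol. Going from B3LYP-D3(BJ)/def2-SVP to M06-2X/def2-TZVP//B3LYP-D3(BJ)/def2-SVP, in electronic energy in the gas phase, raises the barrier, counted from the reactant at its lowest located minimum, by 6.6 kcal/mol. For the range-separated level, going from B3LYP-D3(BJ)/def2-SVP to ωB97X-D/6-311+G(d,p)//B3LYP-D3(BJ)/def2-SVP, in electronic energy in the gas phase, raises the barrier, counted from the reactant at its lowest located minimum, by 4.2 kcal/mol.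

Now the barriers themselves. The reference value of the rearrangement is a 29.5 kcal/mol barrier in electronic energy above the reactant at its lowest located minimum at B3LYP-D3(BJ)/def2-SVP in the gas phase. With the dispersion term left out, the calculation gives a 33.5 kcal/mol barrier in electronic energy above the reactant at its lowest located minimum at B3LYP/def2-SVP//B3LYP-D3(BJ)/def2-SVP in the gas phase. The next single point yields a 30.5 kcal/mol barrier in electronic energy above the reactant at its lowest located minimum at PBE0-D3(BJ)/def2-TZVP//B3LYP-D3(BJ)/def2-SVP in the gas phase. The third comes out as a 36.1 kcal/mol barrier in electronic energy above the reactant at its lowest located minimum at M06-2X/def2-TZVP//B3LYP-D3(BJ)/def2-SVP in the gas phase. The remaining one has a 33.7 kcal/mol barrier in electronic energy above the reactant at its lowest located minimum at ωB97X-D/6-311+G(d,p)//B3LYP-D3(BJ)/def2-SVP in the gas phase.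

How do the two sides of the step stand against each other in energy? The geometry's own level finds a reaction energy of -21.2 kcal/mol in electronic energy between the separate, relaxed molecules of the two sides at B3LYP-D3(BJ)/def2-SVP in the gas phase. Taking away the dispersion term leaves a reaction energy of -17.7 kcal/mol in electronic energy between the separate, relaxed molecules of the two sides at B3LYP/def2-SVP//B3LYP-D3(BJ)/def2-SVP in the gas phase. The same order of levels continues with a reaction energy of -21.1 kcal/mol in electronic energy between the separate, relaxed molecules of the two sides at PBE0-D3(BJ)/def2-TZVP//B3LYP-D3(BJ)/def2-SVP in the gas phase. Then comes a reaction energy of -16.9 kcal/mol in electronic energy between the separate, relaxed molecules of the two sides at M06-2X/def2-TZVP//B3LYP-D3(BJ)/def2-SVP in the gas phase. The series closes with a reaction energy of -22.0 kcal/mol in electronic energy between the separate, relaxed molecules of the two sides at ωB97X-D/6-311+G(d,p)//B3LYP-D3(BJ)/def2-SVP in the gas phase.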